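The first thought on seeing `C[C:6]#[N+:7][CH2-:8].C[C:2]#[C:3]c1cccnc1>>C[C:6]1=[N:7][CH2:8][C:3](c2cccnc2)=[C:2]1C` would be of a dipole whose end carbons C6 and C8 close onto both carbons of the alkyne. As drawn, from left to right, this step is a 1,3-dipolar cycloaddition of a nitrile ylide to an alkyne. Partner A is `[CH2-:8][N+:7]#[C:6]C`, which bears C6, N7 and C8, and partner B is `C[C:2]#[C:3]c1cccnc1`, which bears C2 and C3. In partner A, C6 carries a methyl group and is joined to N7, and N7 is joined to the methylene end C8. In partner B, a methyl group sits on C2 and a pyridyl ring on C3, with a triple bond between these two carbons. Two bonds form, C6-C2 and C8-C3, and C2-C3 and C6-N7 each drop to a double bond. The product is a five-membered ring that holds one nitrogen.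

The forecaster reasoned that no bond would be fully broken, and it judged the step strongly exergonic. That should place the transition state toward the reactant side. The forecaster pictured partner A as an electron-rich dipole with a high-lying occupied orbital. It reasoned that the main interaction would be donation from that orbital into the empty orbital of the alkyne. The pyridyl group on C3 was thought to lower that empty orbital and to polarize the alkyne. The forecaster then mistook C3 for the more electrophilic end, which with such a group is the far carbon C2, and the methyl on C2 was thought to add a little electron density at its own end. The largest coefficient of the occupied orbital was expected on C8, probably mistakenly, since in such a nitrile ylide it usually lies on the nitrile carbon, C6. On those premises, C8-C3 should be the shorter of the two forming bonds at the transition state. Contact between the methyl on C6 and the methyl on C2 should hold back closure at C6-C2 and keep that bond longer. The forecaster argued that the climb from the complex would reflect mainly the distortion needed to bend the two partners. It judged that a reactive dipole and an activated alkyne would ease that climb. Both forming bonds should still be long at the saddle point, with the bonding changes only partly developed. The forecaster concluded that the transition state would be early.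

In the calculation that comes now, energies are given in free energy (low modes after Grimme, 1 M) at ωB97M-V/def2-TZVP//B3LYP-D3(BJ)/def2-SVP in the gas phase, unless something else is named, and a barrier is counted from the complex of the two partners. The separate partners offer the occupied orbitals first, with the HOMO of partner A at -5.3 eV at B3LYP-D3(BJ)/def2-SVP and the HOMO of partner B at -6.5 eV at B3LYP-D3(BJ)/def2-SVP. Their empty orbitals appear with the LUMO of partner A at -0.1 eV at B3LYP-D3(BJ)/def2-SVP and the LUMO of partner B at -1.2 eV at B3LYP-D3(BJ)/def2-SVP. The gap from the HOMO of partner A to the LUMO of partner B at B3LYP-D3(BJ)/def2-SVP, 4.1 eV, is smaller than the gap from the HOMO of partner B to the LUMO of partner A at B3LYP-D3(BJ)/def2-SVP, 6.4 eV.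

The climb to the saddle point comes out as a 15.6 kcal/mol barrier in free energy (low modes after Grimme, 1 M) above the complex of the two partners at ωB97M-V/def2-TZVP//B3LYP-D3(BJ)/def2-SVP in the gas phase. The blind forecast of 13.0 kcal/mol for the barrier in free energy (low modes after Grimme, 1 M) above the complex of the two partners at ωB97M-V/def2-TZVP//B3LYP-D3(BJ)/def2-SVP in the gas phase was 2.6 kcal/mol too low. For the step as a whole, the calculation gives a reaction energy of -82.3 kcal/mol in free energy (low modes after Grimme, 1 M) between the minima at the two ends of the path at ωB97M-V/def2-TZVP//B3LYP-D3(BJ)/def2-SVP in the gas phase. Along the path the bonds change in one stage.

The geometry comes next. For the bond between the two methyl-bearing carbons, the new ring has a C6-C2 distance of 1.48 Å at the product end of the path, and the optimised saddle point has a C6-C2 distance of 2.34 Å at the transition state. The forecast of 2.45 Å for C6-C2 was 0.11 Å too long, which counts as a hit. The other new bond stands at a C8-C3 distance of 1.51 Å at the product end of the path, and the optimised saddle point has a C8-C3 distance of 2.61 Å at the transition state. The forecast of 2.15 Å for C8-C3 was 0.46 Å too short. Side by side, C8-C3 at the transition state, 2.61 Å, is longer than C6-C2, 2.34 Å.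

For the electronic picture, charges are IAO charges and bond orders are Wiberg bond orders in the IAO basis, at B3LYP-D3(BJ)/def2-SVP. The forming bonds appear as C6-C2 with a bond order of 0.24 at the transition state and C8-C3 with a bond order of 0.16. The bond order of C8-C3 at the transition state, 0.16, is smaller than that of C6-C2, 0.24. Among the bonds of the partners themselves, the same structure has C2-C3 with a bond order of 2.50 at the transition state and C8-N7 with a bond order of 1.49.

The charges on the reacting carbons can be read in pairs. At the methyl-bearing end of partner A, the path has -0.06 e on C6 at the reactant end of the path and 0.06 e on C6 at the transition state. At its methylene end, the path has -0.29 e on C8 at the reactant end of the path and -0.23 e on C8 at the transition state. On partner B, the methyl-bearing carbon shows -0.02 e on C2 at the reactant end of the path and -0.04 e on C2 at the transition state. The carbon with the pyridyl ring shows -0.08 e on C3 at the reactant end of the path and -0.11 e on C3 at the transition state.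

How far have the forming bonds come? C6-C2 has made 22% of its change in bond order, and C8-C3 has made 16% of its change in bond order. The two forming bonds have made 19% of their change in bond order on average. The blind forecast that the transition state would be early holds: the transition state is early.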